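`CC(C)C/[C:3](=[CH:1]/[O:5][C:9](C)=O)[C:6](C)=[O:2]>>CC(C)C/[C:3]([CH:1]=[O:5])=[C:6](\C)[O:2][C:9](C)=O`

`C[C:9](=O)[O:5]/[CH:1]=[C:3](/Oc1ccccc1)[C:6](C)=[O:2]>>C[C:9](=O)[O:2]/[C:6](C)=[C:3](/Oc1ccccc1)[CH:1]=[O:5]`

The two reactions shown share their class: either one, taken from left to right as drawn, is a 1,5-shift of an acyl group between the two oxygens of an enol ester of a 1,3-dicarbonyl compound.

The isobutyl member and the phenoxy member share the same working parts: an acetyl group with its carbonyl carbon C9, a carbon C6 that bears a methyl group and the oxygen O2, a carbon C3 bonded to C6 and to C1, and a carbon C1 that bears one hydrogen and the oxygen O5. On the left-hand side of each reaction stands an enol ester with a methyl ketone beside it: C1 is double-bonded to C3, O5 carries the acetyl group through C9, and O2 is the ketone oxygen on C6. On the right-hand side stands a second enol ester with an aldehyde beside it: C6 is double-bonded to C3, O2 carries the acetyl group through C9, and C1 and O5 make up the aldehyde. For both members, O2-C9 is the new bond and O5-C9 is lost. C6-C3 rises to a double bond, and C1-O5 rises to a double bond. O2-C6 drops to a single bond, and C3-C1 drops to a single bond.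

The one group that is changed stands on C3. The isobutyl member has an isobutyl group there, joined through its methylene carbon. The phenoxy member has a phenoxy group there, joined through its own oxygen, which also bears the benzene ring. On both sides of each reaction the group sits directly on C3, an atom whose bonds change, and next to C1 and C6.

What is compared throughout is the electronic reaction energy in the gas phase; a reaction energy is, for both members, the difference between the reactant and the product, each at its lowest located minimum, left-hand side subtracted from right-hand side; reactants and products keep the structures optimised at B3LYP-D3(BJ)/def2-SVP, at whichever level their energy is computed; lower means further towards the negative; at 1.0 kcal/mol or less apart, two reaction energies are too close to call.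

The isobutyl member's reaction energy at B3LYP-D3(BJ)/def2-SVP amounts to 3.1 kcal/mol, the phenoxy member's to -0.2 kcal/mol; the two differ by 3.3 kcal/mol, with the phenoxy member the lower.

At B3LYP-D3(BJ)/def2-TZVP the isobutyl member shows a reaction energy of 4.1 kcal/mol, the phenoxy member one of -0.1 kcal/mol: a difference of 4.2 kcal/mol, and the phenoxy member lies lower.

Run the phenoxy member's reaction forwards and the isobutyl member's backwards, on paper: the energy of that exchange is the phenoxy member's reaction energy less the isobutyl member's.

As the level changes, the isobutyl member's reaction energy shifts by +1.0 kcal/mol, the phenoxy member's by +0.1 kcal/mol; the difference was -3.3 kcal/mol and becomes -4.2 kcal/mol: a change of 0.9 kcal/mol.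

From 233 reactions of this class 309 pairs were formed and counted: signs aside, the median is 0.4 kcal/mol for a reaction energy's shift and 0.2 kcal/mol for a difference's change, and 1.0 kcal/mol bounds the change in eight pairs out of ten; 83 pairs can be ranked at B3LYP-D3(BJ)/def2-SVP, and at B3LYP-D3(BJ)/def2-TZVP the ranking is unchanged in 58, reversed in none and lost, as too close, in 25; this pair is part of that count.

If the pair is a new one of this class, the difference at B3LYP-D3(BJ)/def2-SVP is kept as the estimate at B3LYP-D3(BJ)/def2-TZVP, with 1.0 kcal/mol either way covering eight cases out of ten; the lower member stays the lower in 58 of 83 pairs that can be ranked; for a single reaction energy the median shift is 0.4 kcal/mol, two times the difference's 0.2 kcal/mol or more; the 1.0 kcal/mol reflects how the differences scatter, not how accurate either level is.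

In this pair the difference changes by 0.9 kcal/mol, within the rule's 1.0 kcal/mol; the ranking is the same both times: the phenoxy member lies lower at B3LYP-D3(BJ)/def2-SVP and at B3LYP-D3(BJ)/def2-TZVP.

How often such an estimate holds was counted on some computed cases of the class; for further cases it may hold less often.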